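`CC(C)(c1ccccc1)[C:2]#[CH:4].Cl[B:7](Cl)[Cl:5]>>CC(C)(c1ccccc1)/[C:2](=[CH:4]/[Cl:5])[B:7](Cl)Cl`

`CC(C)(OC(F)(F)F)[C:2]#[CH:4].Cl[B:7](Cl)[Cl:5]>>CC(C)(OC(F)(F)F)/[C:2](=[CH:4]/[Cl:5])[B:7](Cl)Cl`

Taken from left to right as drawn, each of the two reactions is a haloboration of an alkyne, boron and the halogen adding to one side over four centres.

The reacting atoms and the boron partner are the same in both reactions. In the phenyl member and in the trifluoromethoxy member alike, the left-hand side holds two separate molecules: boron trichloride, with B7 bound to three chlorines, among them Cl5, and a terminal alkyne, whose triple bond joins C2 and C4. C4 carries the terminal hydrogen, and C2 is bound to a carbon that bears two methyl groups. The right-hand side of each reaction is a single molecule, in which the alkyne and the boron partner are joined. It has two bonds that the left-hand side lacks: C2-B7, which places boron on the inner alkyne carbon, and C4-Cl5, which places a chlorine on the terminal carbon. B7-Cl5 is gone, and B7 carries two chlorines. C2-C4, a triple bond on the left-hand side, is a double bond on the right-hand side.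

The one group that differs is the substituent borne by the carbon with the two methyl groups, beside those methyl groups and C2. In the phenyl member it is a phenyl ring, attached through a ring carbon; in the trifluoromethoxy member it is a trifluoromethoxy group, attached through its oxygen. On both sides of each reaction, this group stands on no atom whose bonds change: the carbon that carries it is next to C2.

Right-hand side less left-hand side, taken between the separate, relaxed molecules of the two sides: that is either member's reaction energy; a difference of 1.0 kcal/mol or less is too close to call; above that, the lower reaction energy is the more negative or less positive one; the level B3LYP-D3(BJ)/def2-SVP and the gas phase are common to the four reaction energies; structures are not part of the comparison: reactants and products are those of B3LYP-D3(BJ)/def2-SVP, and so are the harmonic frequencies; free energy is meant at 298.15 K, with each molecule as an ideal gas at 1 atm; both reactions join two molecules into one; the entropy lost with the free motion of two molecules enters only the free energy, with a plus sign.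

Taken in electronic energy, the reaction energy is -19.9 kcal/mol in the phenyl member's case and -21.6 kcal/mol in the trifluoromethoxy member's: the trifluoromethoxy member is lower in reaction energy by 1.7 kcal/mol.

The phenyl member's reaction energy in free energy amounts to -5.2 kcal/mol, the trifluoromethoxy member's to -7.6 kcal/mol, so that the trifluoromethoxy member lies 2.4 kcal/mol lower.

The trifluoromethoxy member's reaction energy less the phenyl member's equals the energy of an exchange on paper, in which the trifluoromethoxy member's reaction runs forwards and the phenyl member's backwards.

The step from electronic energy to free energy changes the reaction energy of the phenyl member by +14.7 kcal/mol and that of the trifluoromethoxy member by +14.0 kcal/mol; the difference between the two changes by 0.7 kcal/mol, from -1.7 kcal/mol to -2.4 kcal/mol.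

For this class the count runs over 52 pairs, which draw on 61 reactions: this change of the kind of energy shifts a reaction energy by 14.0 kcal/mol and the difference within a pair by 0.4 kcal/mol, median sizes; in eight pairs out of ten the difference changes by at most 0.8 kcal/mol; for the 28 pairs that can be ranked in electronic energy, the ranking in free energy is the same in 25, reversed in none and too close to call in 3; this pair was itself counted for the class.

Looking ahead to the next pair of this class, no correction is applied: the difference in electronic energy is taken over in free energy, and eight times out of ten that misses by 0.8 kcal/mol or less; the ranking is kept in 25 of 28 ranked pairs; one reaction energy alone shifts by 14.0 kcal/mol in the median, at least double the 0.4 kcal/mol of a difference; what is measured is the change of the kind of energy, not the error of the harmonic treatment.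

Held against that rule, this pair's difference changes by 0.7 kcal/mol, within the rule's 0.8 kcal/mol; the ranking is the same both times: the trifluoromethoxy member lies lower in electronic energy and in free energy.

How often such an estimate holds was counted on some computed cases of the class; for further cases it may hold less often.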